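`COc1ccc([C:3]2=[CH:1][C:9](=O)[C@H:5]2C#N)cc1`

Start with the groups that stand on and next to the reacting atoms. C3 carries a para-methoxyphenyl group, and its neighbour C5 carries a cyano group and one hydrogen. C9, also bonded to C5, is a carbonyl carbon, and C1 carries one hydrogen.

Here is the reaction as drawn: `COc1ccc([C:3]2=[CH:1][C:9](=O)[C@H:5]2C#N)cc1>>COc1ccc(/[C:3]([CH:1]=[C:9]=O)=[CH:5]/C#N)cc1`.

The step drawn here, read from left to right, is an electrocyclic ring opening of a cyclobutenone to a vinylketene.

What do you have on the left? The reactant has a four-membered ring of carbon atoms, with one ketone group and one double bond in that ring. Its connections run like this: C3 is double-bonded to C1, C1 is single-bonded to C9, C9 is single-bonded to C5, and C5 is single-bonded to C3. C5 is drawn as a stereocentre.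

And on the right? The product has an open chain in place of that ring. C3 now has a double bond to C5 and a single bond to C1, while C1 is double-bonded to C9, and C9 is double-bonded to its oxygen. C5 is now an alkene carbon, with its hydrogen and cyano group, and the stereocentre is gone.

Which bond is lost? C9-C5 breaks, and its two carbons end up joined through C1 and C3 alone. Which bonds are new? No pair of atoms becomes bonded that was unbonded on the left. The new double bonds lie between atoms already joined: C3-C5 rises to a double bond, and C9-C1 rises to a double bond. C1-C3 drops to a single bond.

Each reaction energy is taken between the minima at the two ends of the path; all energies are electronic energies in the gas phase; the geometries come from B3LYP-D3(BJ)/def2-SVP and stay the same at both levels. This step's reaction energy is -3.7 kcal/mol at B3LYP-D3(BJ)/def2-SVP and -5.4 kcal/mol at B3LYP-D3(BJ)/def2-TZVP: the reaction energy shifts by -1.7 kcal/mol. For this class (127 counted steps), the median shift is -1.7 kcal/mol, with eight of ten between -2.2 kcal/mol and -1.0 kcal/mol; this step, one of those counted, lies inside that span. For a further step in this class, the class's rule gives its reaction energy at B3LYP-D3(BJ)/def2-TZVP as the one at B3LYP-D3(BJ)/def2-SVP less 1.7 kcal/mol; the margin is 0.7 kcal/mol (how far the span above reaches from its median); the margin is on the shift between the two levels alone, not on how accurate either level is. On this step -3.7 kcal/mol less 1.7 kcal/mol gives -5.4 kcal/mol, which is the value computed at B3LYP-D3(BJ)/def2-TZVP to the tenth.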